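In `CO[Si:1]C.Fc1c(F)c(F)c([SiH3:2])c(F)c1F>>CO[Si@H:1](C)[SiH2:2]c1c(F)c(F)c(F)c(F)c1F`, Si1-Si2 forms, Si1-H2 forms and Si2-H2 breaks. As drawn, from left to right, this step is an insertion of a silylene into the Si-H bond of a hydrosilane. As drawn, Si1 bears a methoxy group and a methyl group, while Si2 bears a pentafluorophenyl ring and three hydrogens, one of them H2. H2 ends up on Si1, and the two silicon atoms end up joined.

How high is the barrier to this change? A careful reader asks two things before accepting any answer: high in which kind of energy, and high above what? The setting, unless another is named: electronic energy, ωB97M-V/def2-TZVP//B3LYP-D3(BJ)/def2-SVP, the gas phase, with a barrier measured from the separated molecules. On that footing, the saddle point carries an 8.6 kcal/mol barrier at ωB97M-V/def2-TZVP//B3LYP-D3(BJ)/def2-SVP in the gas phase, in electronic energy, above the separated molecules.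

That figure treats the nuclei as motionless. What has to be known once they vibrate? With zero-point energy included, the calculation arrives at a 9.3 kcal/mol barrier at ωB97M-V/def2-TZVP//B3LYP-D3(BJ)/def2-SVP in the gas phase, in electronic energy with zero-point energy, above the separated molecules. The next kind of energy is enthalpy, and for it the saddle point has an 8.8 kcal/mol barrier at ωB97M-V/def2-TZVP//B3LYP-D3(BJ)/def2-SVP in the gas phase, in enthalpy, above the separated molecules. What happens in free energy? The harmonic treatment yields a 22.0 kcal/mol barrier at ωB97M-V/def2-TZVP//B3LYP-D3(BJ)/def2-SVP in the gas phase, in free energy (harmonic, 1 atm), above the separated molecules.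

Soft vibrations call for a second look at that result. The treatment of low modes after Grimme gives each vibration an entropy between that of a harmonic oscillator and that of a free rotor, closer to the rotor the softer the vibration, and keeps zero-point energy and enthalpy harmonic. Handled this way, the step has a 23.0 kcal/mol barrier at ωB97M-V/def2-TZVP//B3LYP-D3(BJ)/def2-SVP in the gas phase, in free energy (low modes after Grimme, 1 atm), above the separated molecules.

A further choice remains open: the standard state. The molar standard state brings a 20.1 kcal/mol barrier at ωB97M-V/def2-TZVP//B3LYP-D3(BJ)/def2-SVP in the gas phase, in free energy (harmonic, 1 M), above the separated molecules. With the low modes after Grimme, the same standard state brings a 21.2 kcal/mol barrier at ωB97M-V/def2-TZVP//B3LYP-D3(BJ)/def2-SVP in the gas phase, in free energy (low modes after Grimme, 1 M), above the separated molecules.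

From where is all this counted? Up to here, the zero has been the two separated molecules. The partners also form a complex, and that minimum offers a zero of its own. Counted from there, the saddle point has a 13.3 kcal/mol barrier at ωB97M-V/def2-TZVP//B3LYP-D3(BJ)/def2-SVP in the gas phase, in electronic energy, above the complex of the two partners. In free energy, the same zero gives a 15.5 kcal/mol barrier at ωB97M-V/def2-TZVP//B3LYP-D3(BJ)/def2-SVP in the gas phase, in free energy (harmonic, 1 M), above the complex of the two partners.

How far apart do the two zeros lie? Counted from the complex of the two partners the barrier in electronic energy at B3LYP-D3(BJ)/def2-SVP in the gas phase is 8.0 kcal/mol higher than counted from the separated molecules. The depth of the complex is no sharp number here: in a double-zeta basis close partners borrow each other's basis functions, and that lowers both the complex and the transition state by a few kcal/mol against the separated molecules.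

Where does the step lead? It ends at `CO[Si@H](C)[SiH2]c1c(F)c(F)c(F)c(F)c1F`. The step has a reaction energy of -34.3 kcal/mol at B3LYP-D3(BJ)/def2-SVP in the gas phase, in electronic energy, between the minima at the two ends of the path. The step also has a reaction energy of -34.5 kcal/mol at ωB97M-V/def2-TZVP//B3LYP-D3(BJ)/def2-SVP in the gas phase, in electronic energy, between the minima at the two ends of the path.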